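The question is how far along its path the saddle point of this step lies, and where that places the step among others of its class.

The groups at the reacting atoms can be read from the drawn reaction, `[Cl:7][C:5][Cl:9].CC(C)[C:8]#[CH:1]>>CC(C)[C:8]1=[CH:1][C@:5]1([Cl:7])[Cl:9]`. On the left, C5 is a carbon with two neighbours, the chlorine atoms Cl7 and Cl9, and it bears no hydrogen. C8 bears an isopropyl group, whose two methyl groups hang on the carbon bonded to C8. C1, the other end of the triple bond, bears one hydrogen and no other group. The alkyne is thus terminal, and its two ends differ: C8 is substituted and C1 is not.

The two partners are the carbene `Cl[C]Cl` and the alkyne `C#CC(C)C`, and the product is `CC(C)C1=CC1(Cl)Cl`. The step drawn here, read from left to right, is an addition of a singlet carbene to an alkyne (a cyclopropene forms).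

Now the account of the step. Two new bonds are needed, and both start from C5: C5-C1 forms and C5-C8 forms. C5 thereby goes from two neighbours to four. C1-C8, a triple bond on the left, drops to a double bond on the right. The carbons C1, C5 and C8 are then linked to one another, so a ring closes. The other connections stay as drawn: Cl7 and Cl9 remain on C5, the isopropyl group remains on C8, and the hydrogen remains on C1. In the product, the ring double bond carries the isopropyl group at C8 and the hydrogen at C1, and C5 stands bonded to both of these carbons with its two chlorines. One molecule of each partner goes in, one molecule comes out, and every atom of the partners reappears in it.

What remains to settle is how far C5-C1 and C5-C8 have come at the saddle point, and how that stands beside the reaction energy.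

How far a bond has come means the share that it has made of its change in Wiberg bond order between the path's two ends; energies are electronic, at B3LYP-D3(BJ)/def2-SVP, in the gas phase, counted from the complex of the two partners. The step has a barrier of 2.9 kcal/mol and a reaction energy of -68.3 kcal/mol. The saddle point has C5-C1 at 2.56 Å (bond order 0.27) and C5-C8 at 2.17 Å (bond order 0.27). There the two forming bonds have come 24% of their way on the mean; in its class, 45 steps computed alike, the median is 26% and eight of ten lie between 18% and 31%: this step lies inside that span. These steps split at their median reaction energy, -66.8 kcal/mol: the more downhill half has its saddle points at a median of 26%, the other half at 24%: in this class the two halves do not part clearly; this step is of the more downhill half. Its class beside two others computed alike, in the order of their median reaction energies; each gives that median and the median of how far the bonds have come at the saddle points: this step's class, 45 steps: -66.8 kcal/mol, 26%; a [2+2] cycloaddition of a ketene with an alkene to a cyclobutanone, 53 steps: -28.4 kcal/mol, 41%; a 1,3-dipolar cycloaddition of nitrous oxide to an alkene, 71 steps: +0.9 kcal/mol, 42%. At the more reliable ωB97M-V/def2-TZVP the median reaction energy for the 1,3-dipolar cycloaddition of nitrous oxide to an alkene would be about -5 kcal/mol in place of +0.9 kcal/mol, so over half of the steps counted for it are downhill, not uphill.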